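`O=[C:1]=[CH:3]F.FC(F)C[CH:6]=[O:5]>>O=[C:1]1[C@@H:3](F)[C@@H:6](CC(F)F)[O:5]1`

`O=[C:1]=[CH:3]Br.FC(F)C[CH:6]=[O:5]>>O=[C:1]1[C@H:3](Br)[C@H:6](CC(F)F)[O:5]1`

The two reactions shown share their class: either one, taken from left to right as drawn, is a [2+2] cycloaddition of a ketene with a carbonyl compound to a beta-lactone.

One change separates the two drawings, handedness aside: the group on C3 is fluoro in the fluoro member and bromo in the bromo member. The lactones are drawn with mirror-image configurations, but the hand is arbitrary, as each reaction gives both enantiomers. Left-hand side of the fluoro member: fluoroketene, with C1 double-bonded to its oxygen and to C3, and C3 carrying a hydrogen and the fluorine, plus an aldehyde. Left-hand side of the bromo member: bromoketene, built the same way with bromine on C3, plus that same aldehyde. In the aldehyde, C6 is double-bonded to O5 and also carries a hydrogen and a methylene that leads on to a difluoromethyl carbon. Right-hand side of each member: one molecule, a beta-lactone with a four-membered ring. Its ring atoms are C1, C3, C6 and O5. The bond changes are the same for both members. The right-hand side has two bonds that the left-hand side lacks: C3-C6 forms and C1-O5 forms. On the way across the arrow, C3-C1 drops to a single bond and C6-O5 drops to a single bond. The changed group stands directly on C3 on both sides, so it sits on an atom whose bonds change, a ketene carbon on the left and a ring carbon on the right.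

The reaction energies compared are electronic ones, from the single level B3LYP-D3(BJ)/def2-SVP; a difference of 1.0 kcal/mol or less is too close to call; above that, the lower reaction energy is the more negative or less positive one; right-hand side less left-hand side, taken between the separate, relaxed molecules of the two sides: that is either member's reaction energy; reactants and products keep their gas-phase structures, and the solvent model is applied to these in a single-point calculation.

In the gas phase, -45.5 kcal/mol is computed as the reaction energy of the fluoro member, -37.1 kcal/mol as that of the bromo member: a difference of 8.4 kcal/mol, and the fluoro member lies lower.

For the reaction energy in a conductor-like polarizable continuum model of acetonitrile the calculation returns -45.0 kcal/mol for the fluoro member and -37.0 kcal/mol for the bromo member, so that the fluoro member lies 8.0 kcal/mol lower.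

Run the bromo member's reaction forwards and the fluoro member's backwards, on paper: the energy of that exchange is the bromo member's reaction energy less the fluoro member's.

On going from the gas phase to the conductor-like model of acetonitrile the reaction energy of the fluoro member shifts by +0.5 kcal/mol, the one of the bromo member by +0.1 kcal/mol; the difference reads +8.4 kcal/mol in the gas phase and +8.0 kcal/mol in the conductor-like model of acetonitrile and so changes by 0.4 kcal/mol.

The count for this class covers 461 pairs built from 357 reactions: a reaction energy shifts by 0.5 kcal/mol in the median, a difference by 0.3 kcal/mol (sizes only); eight in ten differences change by 0.8 kcal/mol at most; of 393 pairs with a lower member in the gas phase, that member is still the lower in the conductor-like model of acetonitrile in 383, the other one in none, and the call is too close in 10; that count includes this pair.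

Looking ahead to the next pair of this class, take the difference in the conductor-like model of acetonitrile to be its value in the gas phase: within 0.8 kcal/mol of that value eight times out of ten; of the 393 ranked pairs the ranking survives in 383; for a single reaction energy the median shift is 0.5 kcal/mol, above the difference's 0.3 kcal/mol yet under two times that; what is measured is the change of medium, not the error of the continuum model.

For this pair the rule is off by 0.4 kcal/mol, a miss within the 0.8 kcal/mol that covers eight pairs in ten; and the fluoro member keeps the lower reaction energy from the gas phase to the conductor-like model of acetonitrile.

How often such an estimate holds was counted on some computed cases of the class; for further cases it may hold less often.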